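On seeing `COc1cccc([N:3]=[N+:9]=[N-:5])c1.CO[C:8]#[CH:2]>>COc1cccc(-[n:3]2[n:9][n:5][cH:2][c:8]2OC)c1`, the forecaster thought of the groups on the reacting atoms. It reasoned that these groups would decide how the two new bonds share the work.

The step drawn here, read from left to right, is a 1,3-dipolar cycloaddition of an azide to an alkyne. Partner A is `COc1cccc([N:3]=[N+:9]=[N-:5])c1`, which bears N3, N5 and N9, and partner B is `[CH:2]#[C:8]OC`, which bears C2 and C8.

What can be read off the drawing? N3 is joined to the aryl ring and to N9, and N9 is joined to N5, so the three nitrogens form a chain. C2 and C8 are joined by the triple bond; C8 carries the methoxy group and C2 carries a hydrogen. Two bonds form, N3-C8 and N5-C2. In the drawn product the three nitrogens and the two carbons make a ring of five atoms, where N3 keeps the aryl ring, C8 the methoxy group and C2 its hydrogen.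

Which of the new bonds should be the shorter at the transition state? The forecaster reasoned that the methoxy group would be a strong pi donor. It reasoned that this donor would push electron density onto C2 and make C2 the nucleophilic end of the alkyne. The forecaster argued that the azide would be most electrophilic at N5. It expected N5-C2 to be the more advanced bond, with a nucleophilic carbon meeting an electrophilic nitrogen there. The forecaster expected N3-C8 to be the longer of the two. The aryl group on N3 should also push C8 and its methoxy group away, which should stretch that forming bond further.

How high should the climb be? The forecaster argued that the azide would have to bend and the alkyne would have to distort from linearity before bonding became effective. It reasoned that the orbital match between the two partners would ease the climb somewhat.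

What should the transition state look like? The forecaster pictured moderate bond formation with both reactants distorted. It concluded that the transition state would be central.

Now the calculation, and its path from the complex to the ring. The path runs in one stage. The transition state has a single imaginary frequency of 403i cm-1. Of the stretching of the two forming bonds in the imaginary mode, N5-C2 makes up 70%.

Where do the two forming bonds stand at that point? The optimised structure has N5-C2 measuring 2.20 Å at the transition state. The forecast of 2.10 Å for N5-C2 is 0.10 Å shorter than the calculated value and counts as a hit.

The other new bond comes next, with N3-C8 measuring 2.18 Å. The forecast of 2.40 Å for N3-C8 is 0.22 Å longer than the calculated value. N3-C8 at the transition state, 2.18 Å, and N5-C2, 2.20 Å, are about the same. The finished ring has N3-C8 measuring 1.37 Å at the product end of the path and N5-C2 measuring 1.36 Å.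

What does the step cost in energy? Unless the sentence names something else, read every energy as free energy (harmonic, 1 atm) at ωB97M-V/def2-TZVP on geometries from B3LYP-D3(BJ)/def2-SVP in the gas phase and every barrier as measured from the complex of the two partners. The step as a whole comes with a reaction energy that comes to -63.9 kcal/mol in free energy (harmonic, 1 atm) between the minima at the two ends of the path at ωB97M-V/def2-TZVP//B3LYP-D3(BJ)/def2-SVP in the gas phase.

The price of bending the two molecules can be split up for the saddle point. The 17.5 kcal/mol of electronic energy to distort partner A, the 8.7 kcal/mol of electronic energy to distort partner B and the electronic interaction energy of -13.6 kcal/mol between them add up to the barrier of 12.6 kcal/mol in electronic energy above the separated molecules at B3LYP-D3(BJ)/def2-SVP in the gas phase. The electronic distortion energy of partner B at B3LYP-D3(BJ)/def2-SVP in the gas phase, 8.7 kcal/mol, is smaller than that of partner A, 17.5 kcal/mol.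

The climb that matters for the step comes out as a 25.0 kcal/mol barrier in free energy (harmonic, 1 atm) above the complex of the two partners at ωB97M-V/def2-TZVP//B3LYP-D3(BJ)/def2-SVP in the gas phase. The blind forecast of 24.0 kcal/mol for the barrier in free energy (harmonic, 1 atm) above the complex of the two partners at ωB97M-V/def2-TZVP//B3LYP-D3(BJ)/def2-SVP in the gas phase lies 1.0 kcal/mol under the calculated value and counts as a hit.

How far has the reaction come at the saddle point? The charges are IAO charges and the bond orders are of Wiberg's kind, in the IAO basis, at B3LYP-D3(BJ)/def2-SVP. The two new bonds stand at a bond order of 0.25 for N3-C8 at the transition state and a bond order of 0.29 for N5-C2. The bond order of N3-C8 at the transition state, 0.25, and that of N5-C2, 0.29, are about the same. Inside the partners the structure keeps a bond order of 1.44 for N3-N9 at the transition state, a bond order of 2.13 for N9-N5 and a bond order of 2.45 for C8-C2. Between the two molecules the calculation has a net charge of -0.01 e on partner A at the transition state and a net charge of 0.01 e on partner B at the transition state.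

Measured against the whole path, N3-C8 stands at 21% of its change in bond order at the transition state, and N5-C2 stands at 22% of its change in bond order. N5-C2 and N3-C8 are about equally far along at the transition state. The two forming bonds have made 21% of their change in bond order on average at the transition state. The blind forecast that the transition state would be central does not hold: this is an early transition state.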